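`n1[c:4]([nH:1]c2c1cccc2)[NH:3][C:6](=[O:5])c1sc2n(CC(C)C)nc(c2c1)C`
`CC(C)[C@H:12](c1ccc(Cl)cc1)[C:7]([NH:10][c:9]1ncccn1)=[O:8]`

Put your finger on the single bond that joins a carbonyl carbon to a nitrogen bearing one hydrogen and one ring carbon. You meet it as C6-N3 in `n1[c:4]([nH:1]c2c1cccc2)[NH:3][C:6](=[O:5])c1sc2n(CC(C)C)nc(c2c1)C`, compound P, and as C7-N10 in `CC(C)[C@H:12](c1ccc(Cl)cc1)[C:7]([NH:10][c:9]1ncccn1)=[O:8]`, compound Q. In each the step is a turn about the carbon-nitrogen bond in an N-aryl amide. Notice what the two share at this spot: each nitrogen holds a hydrogen, H3 or H10, and each ring carbon, C4 or C9, sits between two ring nitrogens. Who supplies the numbers you are about to read? Both energies and geometries rest on OrbMol v2 (a neural network potential). Now look at what differs at the axis. In compound P, C4 belongs to a five-membered ring fused to a benzene ring, one of its neighbouring nitrogens carries H1, and C6 is bonded to a thiophene ring, beside the sulfur. In compound Q, C9 belongs to a six-membered ring whose two nitrogens carry no hydrogen, and C7 is bonded to C12, a saturated carbon holding an isopropyl group and a chlorophenyl ring. Values are gas-phase electronic energy, measured from the starting form. Start with compound P, where the climb demands a barrier of 16.4 kcal/mol for compound P. Each barrier comes from one starting conformer only. Which group faces the carbonyl oxygen? At the start C4 of compound P stands on the side of O5, and at the end H3 does. What happens to the axis itself? C6-N3 of compound P is 1.37 Å at the start, 1.45 Å at the transition state and 1.38 Å at the end. And where does H1 go? At the start the distance H1···O5 of compound P is 2.1 Å, at the transition state 3.1 Å, at the end 4.0 Å. The second minimum of compound P sits 7.7 kcal/mol above the first. The potential approximates ωB97M-V with def2-TZVPD. Turn now to compound Q and ask the same question about the carbonyl oxygen. The side of O8 of compound Q is held by C9 at the start and by H10 at the end. Does anything else move with the axis? N10-C9 of compound Q turns as well on the way. At the start the torsion angle O8-C7-N10-C9 of compound Q is about 5°, at the transition state -63°, at the end about -125°. The dihedral angle O8-C7-N10-H10 of compound Q reads 79° at the transition state, against about -160° at the start and about 20° at the end. What does the top look like? At the saddle point both groups on N10 of compound Q lean toward O8, one on each face of the carbonyl plane. At the start C7-N10 of compound Q is 1.39 Å, at the saddle point 1.45 Å, at the end 1.41 Å. What about the shape at the nitrogen? The sum of the three bond angles at N10 of compound Q reads about 350° in the transition structure, against 359° at the start and 351° at the end. And the bonds at the carbonyl carbon? C7-C12 of compound Q goes from 1.53 Å at the start to 1.52 Å in the transition state and to 1.53 Å at the end, and C7-O8 of compound Q reads 1.20 Å in the transition state, against 1.20 Å at the start and 1.21 Å at the end. One way over the top was located per molecule, and more may exist. What does this climb demand? You arrive at a saddle point 8.1 kcal/mol above the start for compound Q. The end of compound Q lies 4.6 kcal/mol above the start. That leaves 3.5 kcal/mol for the reverse step of compound Q. How far apart do the two climbs stand? From compound Q to compound P the barrier goes up by 8.3 kcal/mol. Read that figure with both drawings open in front of you. The molecules differ in more than the groups next to the axis.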